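At the reactant end of the path, every bond stands as drawn on the left of this reaction: `c1cc(-c2cn[c:1]([N:2]=[N+:7]=[N-:9])[n:6]c2)co1>>c1cc(-c2cn[c:1]3[n:2][n:7][n:9][n:6]3c2)co1`.

The step drawn here, read from left to right, is an azide-tetrazole ring closure.

What is the molecule at that end? Its core is a pyrimidine, a six-membered ring of four carbons and two nitrogens, with one carbon between the two nitrogens. That carbon is C1, and it carries the azide group, a chain of three nitrogens. N2 is bonded to C1, N7 stands in the middle of the chain with a formal positive charge, and N9 stands at the open end with a formal negative charge.

What sits on or next to the reacting atoms? C1 has two ring nitrogens as neighbours: N6 and a second one that bears no label. Neither of them carries a substituent. The other neighbour of N6 is a ring carbon bearing one hydrogen. Across the ring from C1 stands the carbon that carries the furan ring, attached through a furan carbon that is not bonded to the furan oxygen. The two remaining carbons of the pyrimidine each bear one hydrogen.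

What is the molecule at the other end? The product has a five-membered ring of four nitrogens and one carbon, fused to the six-membered ring. The two rings share C1 and N6. The furan ring stands where it stood, on the same carbon, and the drawing of the product carries no formal charges.

Which bonds change on the way there? One bond forms: N6-N9, which joins the ring nitrogen to the open end of the azide chain. The new ring then runs from C1 through N2, N7, N9 and N6 back to C1. C1-N2, drawn as a single bond on the left, gains double-bond character. N7-N9 is drawn as a double bond on the left and stands as a bond between two ring nitrogens on the right. N2-N7, also drawn as a double bond on the left, loses double-bond character.

Does anything break? No bond does. Every atom keeps the neighbours it had, and N6 and N9 each add the other.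

A bond's progress is the share made of its change in Wiberg bond order from end to end of the path; the energies, electronic, in the gas phase, at B3LYP-D3(BJ)/def2-SVP, count from the minimum at the reactant end of the path. This step's barrier is 24.8 kcal/mol and its reaction energy +6.0 kcal/mol. At the saddle point N6-N9 measures 1.94 Å (bond order 0.48).

At the saddle point the forming bond has come 39% of its way; its class, 382 steps computed alike, has a median of 36%, with eight of ten from 23% to 39%: this step lies at the upper edge of that span, within a point of its end. Halved at the median of their reaction energies, +0.9 kcal/mol, these steps show a median of 25% at the saddle points of the half with the lower reaction energies and of 38% in the other half: in this class the bonds have come less far at the saddle points of the steps with the lower reaction energies; this step is of the half with the higher reaction energies. Three classes, computed alike and ordered by their median reaction energies, each with that median and, behind it, the median of how far the bonds have come at its saddle points: an epoxidation of an alkene by a peracid (the Prilezhaev reaction), 120 steps: -52.6 kcal/mol, 28%; a transfer of two hydrogens from an amine borane to a carbonyl group, 97 steps: -15.3 kcal/mol, 38%; this step's class, 382 steps: +0.9 kcal/mol, 36%. Within 13 points of the median of this step's class: there lie eight of ten or more of its steps, and so much a next step of the class has to allow for; less far the lower that next step's reaction energy. At the more reliable ωB97M-V/def2-TZVP the median reaction energy for this step's class would be about -5 kcal/mol in place of +0.9 kcal/mol, so over half of the steps counted for it are downhill, not uphill.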